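Which bonds have to be made and broken in `COC(=O)C1(C(=O)OC)C[CH:6]([S@:8](C)=[O:4])[CH2:5]1>>COC(=O)C1(C(=O)OC)C[CH:6]=[CH:5]1.C[S:8][OH:4]`? Read the labels and you find three: H5-O4 forms, H5-C5 breaks and C6-S8 breaks. As drawn, from left to right, this step is a sulfoxide syn elimination.

What are you starting from? The reactant, `COC(=O)C1(C(=O)OC)C[CH:6]([S@:8](C)=[O:4])[CH2:5]1`, is a cyclobutane, and C5 and C6 are neighbours in its four-membered ring. What else is in that ring? The ring carbon bonded to C5 is quaternary and carries two methyl ester groups, and an unlabelled methylene carbon links that quaternary carbon to C6. Now look at the reacting atoms one at a time. C5 is a methylene carbon, and H5 is one of its two hydrogens. C6 carries one hydrogen and the sulfinyl group. And what does the sulfur hold? S8 is a stereocentre as drawn, bonded to C6, to a methyl group and to O4. O4 is drawn doubly bonded to S8 and carries no hydrogen.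

What do you get? The one reactant molecule gives two product molecules. The first, `COC(=O)C1(C(=O)OC)[CH:5]=[CH:6]C1`, is a cyclobutene: C5-C6 rises to a double bond, and C5 and C6 now bear one hydrogen each. The second, `C[S:8][OH:4]`, is methanesulfenic acid, with S8 bearing the methyl group and a single bond to O4, and O4 bearing the former H5.

Measured from the reactant at its lowest located minimum, the two barriers share one level, B3LYP-D3(BJ)/def2-SVP, which also gave geometries and harmonic frequencies; the gas counts as ideal, 1 atm, 298.15 K; in this class one molecule passes through the saddle point. A Gibbs free energy of activation adds to the electronic barrier the changes in zero-point energy, thermal enthalpy and, times minus the temperature, entropy. This step's barrier is 27.6 kcal/mol in electronic energy and 22.9 kcal/mol in free energy: a correction of -4.7 kcal/mol. -0.5 kcal/mol is the entropy term by itself: translation and nearly all rotation of the single molecule carry through to the saddle point unchanged. -4.1 kcal/mol is the median correction over 127 of the class's steps, and -5.0 kcal/mol to -3.4 kcal/mol holds four in five of them; the step told here lies inside that range. Taking 4.1 kcal/mol off the electronic barrier of each of these steps gave the one in free energy to within 0.9 kcal/mol in at least four cases in five: the margin to keep. 27.6 kcal/mol less 4.1 kcal/mol leaves 23.5 kcal/mol; computed: 22.9 kcal/mol; the gap, 0.6 kcal/mol, lies inside the margin. The def2-SVP basis is too small for the bonds of oxidised sulfur. On the same geometries the more reliable ωB97M-V/def2-TZVP gives this step an electronic barrier of 39.7 kcal/mol.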